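In `[H]/[N:3]=[CH:8]/[C:1](C)=[CH:6]/N.[CH4:2]>>C/[C:1]([CH:6](N)[CH3:2])=[CH:8]/[NH2:3]`, C2-C6 and N3-H2 have to be made and C2-H2 has to be broken. The class of this step gathers steps that start from two molecules, drawn from a public data set and recomputed alike, in each of which, as here, a carbon-carbon bond forms, a hydrogen-nitrogen bond forms, a carbon-hydrogen bond breaks, a carbon-carbon single bond becomes a double bond, a carbon-carbon double bond becomes a single bond and a carbon-nitrogen double bond becomes a single bond. Membership goes by the changing bonds and by which of them share an atom, not by what else the molecules bear; the largest member has 9 non-hydrogen atoms. One partner is methane, `[CH4:2]`, whose carbon is C2 and one of whose four hydrogens is H2. The other partner, `[H]/[N:3]=[CH:8]/[C:1](C)=[CH:6]/N`, is an open chain of N3, C8, C1 and C6, with the double bonds C8-N3 and C1-C6 at its two ends and the single bond C8-C1 in the middle. At one end, N3 is an imine nitrogen bearing one hydrogen, and C8 bears one hydrogen as well. In the middle of the chain C1 bears a methyl group; at the other end C6 bears one hydrogen and an amino group. C8-N3 drops to a single bond, C8-C1 rises to a double bond and C1-C6 drops to a single bond. At the saddle point the reacting atoms form a ring of six atoms. The product, `C/[C:1](=[CH:8]/[NH2:3])[CH:6]([CH3:2])N`, has a new methyl group on C6, beside the amino group and hydrogen of that carbon, and a new amino group on C8, built from N3 and H2. Gas phase, electronic energies, barriers from the separated molecules; the geometries come from B3LYP-D3(BJ)/def2-SVP. From B3LYP-D3(BJ)/def2-SVP to ωB97M-V/def2-TZVP this step's barrier goes from 42.4 kcal/mol to 48.6 kcal/mol: by +6.2 kcal/mol. The 51 steps of its class computed alike show +7.4 kcal/mol in the median for that change, eight of ten between +6.2 kcal/mol and +9.9 kcal/mol: this step lies at the lower edge of that span. What carries over to a next step computed alike is the barrier at B3LYP-D3(BJ)/def2-SVP plus the class's median, with an allowance of 2.5 kcal/mol, as an estimate of the barrier at ωB97M-V/def2-TZVP: eight of ten or more of the counted steps lay inside. Taken as it is, this step's barrier at B3LYP-D3(BJ)/def2-SVP misses the one at ωB97M-V/def2-TZVP by 6.2 kcal/mol; the sum with the median, 49.8 kcal/mol, is 1.2 kcal/mol off, within the allowance. This step is itself among the 51 steps counted.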